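`Fc1ccc([C@H:6]2[CH:7]=[CH:8][S:2]2)cc1>>Fc1ccc(/[CH:6]=[CH:7]/[CH:8]=[S:2])cc1`

`C[Si](C)(C)O[C@@H:6]1[CH:7]=[CH:8][S:2]1>>C[Si](C)(C)O/[CH:6]=[CH:7]/[CH:8]=[S:2]`

The pair shown is made of two reactions of a single class: each time, from left to right as drawn, a four-electron ring opening of a 2H-thiete.

Both reactions share one core change. Each left-hand side holds a four-membered ring of one sulfur and three carbons, carrying a single substituent. In that ring S2 is bonded to C6 and to C8, C7 and C8 share a double bond, and C6 is a stereocentre bearing the substituent and one hydrogen. Each right-hand side holds an open chain running from C6 through C7 and C8 to a terminal S2. In both reactions S2-C6 breaks, which opens the ring. C8-C7 drops to a single bond. C7-C6 rises to a double bond, drawn trans, and S2-C8 rises to a double bond. The stereocentre at C6 is gone on the right-hand side. The one group changed is the substituent on C6: the 4-fluorophenyl member carries a 4-fluorophenyl ring there, joined through a ring carbon, and the trimethylsiloxy member carries a trimethylsiloxy group, joined through its oxygen. On both sides that group sits directly on C6, an atom whose bonds change: in the ring, C6 is the atom that S2 parts from; in the chain, it is the end of the new double bond remote from S2.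

Which member has the lower, that is the more negative, reaction energy is said only for differences above 1.0 kcal/mol; right-hand side less left-hand side, taken between the reactant and the product, each at its lowest located minimum: that is either member's reaction energy; the level B3LYP-D3(BJ)/def2-SVP and the gas phase are common to the four reaction energies; the same structures, optimised at B3LYP-D3(BJ)/def2-SVP, are used for both kinds of energy, and the harmonic frequencies come from that level; free energy is meant at 298.15 K, with each molecule as an ideal gas at 1 atm.

In electronic energy the 4-fluorophenyl member shows a reaction energy of -14.7 kcal/mol, the trimethylsiloxy member one of -15.9 kcal/mol: a difference of 1.2 kcal/mol, and the trimethylsiloxy member lies lower.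

For the reaction energy in free energy the calculation returns -15.1 kcal/mol for the 4-fluorophenyl member and -16.6 kcal/mol for the trimethylsiloxy member, so that the trimethylsiloxy member lies 1.5 kcal/mol lower.

The difference, the trimethylsiloxy member's reaction energy less the 4-fluorophenyl member's, is what a formal exchange would cost or give: the trimethylsiloxy member's reaction forwards together with the 4-fluorophenyl member's backwards.

The shifts from electronic energy to free energy are -0.4 kcal/mol (the 4-fluorophenyl member) and -0.7 kcal/mol (the trimethylsiloxy member); with its sign, the difference is -1.2 kcal/mol before and -1.5 kcal/mol after the change, 0.3 kcal/mol apart.

For 87 counted pairs from 82 reactions of the class, the median sizes are 0.7 kcal/mol for the shift of a reaction energy and 0.3 kcal/mol for the change of a difference; in eight pairs out of ten the change stays at 0.7 kcal/mol or less; a lower member can be named in electronic energy in 64 pairs: in free energy the same member is lower in 63, the other in none, and the call is too close in 1; the pairs counted for the class include this pair.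

If a further pair from the class is to be judged, estimate the difference in free energy by the one in electronic energy; eight times out of ten the two lie within 0.7 kcal/mol; of the 64 ranked pairs the ranking survives in 63; for a single reaction energy the median shift is 0.7 kcal/mol: at least twice a difference's 0.3 kcal/mol; agreement between the two settings is counted; the accuracy of the harmonic treatment is a separate matter.

This pair: a change of 0.3 kcal/mol in the difference, within the 0.7 kcal/mol that covers eight pairs in ten; the ranking is the same both times: the trimethylsiloxy member lies lower in electronic energy and in free energy.

How often such an estimate holds was counted on some computed cases of the class; for further cases it may hold less often.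

The electronic reaction energies are better taken from ωB97M-V/def2-TZVP, which on the same geometries gives -7.1 kcal/mol for the 4-fluorophenyl member and -10.1 kcal/mol for the trimethylsiloxy member.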